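Question: how high is the barrier for the rearrangement of `[CH2:2]=[CH:1][O:6][CH2:8][C:9]#[C:7]N(C)C(C)=O` to `C=C=C(CC=O)N(C)C(C)=O`, and what does that figure mean in each kind of energy?

Read the structures as drawn. C7 is one end of a triple bond and bears a nitrogen that carries a methyl group and an acetyl group. C9 is the other alkyne carbon and is joined to the methylene C8, which hangs on the ether oxygen O6. O6 is bonded to the vinyl carbon C1, whose partner C2 is a terminal methylene. In the step C2-C7 forms and O6-C8 breaks. C1-O6 rises to a double bond, giving an aldehyde, and C2-C1 drops to a single bond; C7-C9 drops from a triple to a double bond and C8-C9 rises to a double bond, giving an allene. The reacting atoms form a ring of six atoms at the transition state.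

The forecaster reasoned that the ether oxygen would push electron density toward the terminal vinyl carbon. It reasoned that the nitrogen would polarise the triple bond so that the carbon next to nitrogen should act as the electrophilic end. The new bond was thought to join a nucleophilic to an electrophilic carbon, so the forecaster expected a barrier below that of the unsubstituted parent ether. The acetyl group should, in the forecaster's view, temper this effect. For the reaction energy the forecaster argued that the new carbonyl group would drive the step, and it reasoned that the cumulated double bonds of the product should take back part of that gain.

The convention comes next: barriers are counted from the reactant at its lowest located minimum; unless something else is named they are given in electronic energy, in the gas phase, at ωB97M-V/def2-TZVP//B3LYP-D3(BJ)/def2-SVP. The saddle point stands at a barrier of 31.3 kcal/mol in electronic energy above the reactant at its lowest located minimum at ωB97M-V/def2-TZVP//B3LYP-D3(BJ)/def2-SVP in the gas phase. The blind forecast of 24.0 kcal/mol for the barrier in electronic energy above the reactant at its lowest located minimum at ωB97M-V/def2-TZVP//B3LYP-D3(BJ)/def2-SVP in the gas phase was 7.3 kcal/mol too low. On the balance between the two sides, the blind forecast of -14.0 kcal/mol for the reaction energy in electronic energy between the separate, relaxed molecules of the two sides at ωB97M-V/def2-TZVP//B3LYP-D3(BJ)/def2-SVP in the gas phase was 6.5 kcal/mol too high.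

Now the kinds of energy, one after another. With the vibrational ground level included, going from electronic energy to electronic energy with zero-point energy at B3LYP-D3(BJ)/def2-SVP in the gas phase lowers the barrier, counted from the reactant at its lowest located minimum, by 2.0 kcal/mol. The thermal terms come next: going from electronic energy to enthalpy at B3LYP-D3(BJ)/def2-SVP in the gas phase lowers the barrier, counted from the reactant at its lowest located minimum, by 2.4 kcal/mol. The free energy of activation is the difference in Gibbs energy between the transition state and the reactant, the quantity that enters the rate expression of transition state theory. For this rearrangement the calculation yields a barrier of 30.7 kcal/mol in free energy (harmonic, 1 atm) above the reactant at its lowest located minimum at ωB97M-V/def2-TZVP//B3LYP-D3(BJ)/def2-SVP in the gas phase. When the low modes are treated after Grimme, going from electronic energy to free energy (low modes after Grimme, 1 atm) at B3LYP-D3(BJ)/def2-SVP in the gas phase lowers the barrier, counted from the reactant at its lowest located minimum, by 1.1 kcal/mol. At the other standard state the same treatment leaves a barrier of 30.1 kcal/mol in free energy (low modes after Grimme, 1 M) above the reactant at its lowest located minimum at ωB97M-V/def2-TZVP//B3LYP-D3(BJ)/def2-SVP in the gas phase.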